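The (trimethylsilyl)methyl member as drawn: `C[C:2]#[C:3]C.C[Si](C)(C)C[S:7][OH:4]>>C[Si](C)(C)C[S@:7](/[C:3](C)=[CH:2]/C)=[O:4]`. The methyl member as drawn: `C[C:2]#[C:3]C.C[S:7][OH:4]>>C/[CH:2]=[C:3](\C)[S@@:7](C)=[O:4]`. Taken from left to right as drawn, the one reaction is a syn addition of a sulfenic acid to an alkyne over five centres, giving the vinyl sulfoxide and so is the other.

Same in both: the left-hand side is two molecules, the alkyne with C2 triple-bonded to C3 and a methyl group on each of those carbons, and a sulfenic acid with S7 bonded to O4 and O4 bonded to H4. The right-hand side is one molecule, the vinyl sulfoxide. Its new bonds are C2-H4 and C3-S7. O4-H4 is gone. C2-C3, triple on the left, is drawn double on the right, and the sulfur-oxygen bond, single on the left, is drawn double on the right.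

The one change is the group on S7. In the (trimethylsilyl)methyl member it is a (trimethylsilyl)methyl group: a methylene carbon bonded to S7, and on that carbon a silicon atom carrying three methyl groups. In the methyl member it is a methyl group bonded to S7. S7 is an atom whose bonds change. The group stands directly on it on both sides, with S7 bonded to O4 on the left and to O4 and C3 on the right.

Reaction energies are ranked with their signs, the more negative being the lower, and not ranked at 1.0 kcal/mol or less apart; the structures of reactants and products were optimised once, in the gas phase, and both media use them; the reaction energies compared are electronic ones, from the single level B3LYP-D3(BJ)/def2-SVP; for both members the reaction energy is taken between the separate, relaxed molecules of the two sides, right-hand side less left-hand side. In the gas phase the (trimethylsilyl)methyl member shows a reaction energy of -24.9 kcal/mol, the methyl member one of -22.5 kcal/mol: a difference of 2.4 kcal/mol, and the (trimethylsilyl)methyl member lies lower. The (trimethylsilyl)methyl member's reaction energy in a conductor-like polarizable continuum model of toluene amounts to -24.2 kcal/mol, the methyl member's to -22.2 kcal/mol, so that the (trimethylsilyl)methyl member lies 2.0 kcal/mol lower. The difference, the methyl member's reaction energy less the (trimethylsilyl)methyl member's, is itself a reaction energy: that of a formal exchange, the methyl member's reaction run forwards and the (trimethylsilyl)methyl member's run backwards. Putting the conductor-like model of toluene in place of the gas phase shifts the (trimethylsilyl)methyl member's reaction energy by +0.7 kcal/mol and the methyl member's by +0.3 kcal/mol; that takes the difference from +2.4 kcal/mol to +2.0 kcal/mol: a change of 0.4 kcal/mol. Within the class (217 counted pairs from 172 reactions), 0.3 kcal/mol is the median size of a difference's change, 0.5 kcal/mol that of a reaction energy's shift; in eight pairs out of ten the change is 0.5 kcal/mol or less; a lower member is named in the gas phase in 144 pairs; in the conductor-like model of toluene that member stays lower in 137, gives way in none, and the call is too close in 7; that count includes this pair. If a further pair from the class is to be judged, no correction is applied: the difference in the gas phase is taken over in the conductor-like model of toluene, and eight times out of ten that misses by 0.5 kcal/mol or less; the lower member stays the lower in 137 of 144 pairs that can be ranked; the 0.3 kcal/mol of a difference compares with 0.5 kcal/mol for a reaction energy on its own: larger, though not double; the 0.5 kcal/mol reflects how the differences scatter, not how accurate the continuum model is. In this pair the difference changes by 0.4 kcal/mol, within the rule's 0.5 kcal/mol; in the gas phase as in the conductor-like model of toluene, the lower reaction energy belongs to the (trimethylsilyl)methyl member.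

How often such an estimate holds was counted on some computed cases of the class; for further cases it may hold less often.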